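`C=C[C:4](C(=O)OC)=[N+:8]=[N-:6].N#CC[C:7]#[CH:2]`

What happens to this ring closure when the cyanomethyl group on C7 is replaced by a 2-furyl group?

Let us begin with the drawn reaction of the cyanomethyl member, `C=C[C:4](C(=O)OC)=[N+:8]=[N-:6].N#CC[C:7]#[CH:2]>>C=C[C@@:4]1(C(=O)OC)[N:8]=[N:6][CH:2]=[C:7]1CC#N`. Two bonds have to be made, C4-C7 and N6-C2, and no bond is drawn as breaking; C4-N8 drops to a single bond, C2-C7 drops from a triple to a double bond, and a ring of five atoms closes. The change sits on C7, an atom that takes on one of the new bonds: the reactant `[CH:2]#[C:7]CC#N` carries the cyanomethyl group there, and `[CH:2]#[C:7]c1ccco1` carries the 2-furyl group. The other reactant, `C=C[C:4](=[N+:8]=[N-:6])C(=O)OC`, stays the same in both reactions. Three questions open up. Does the barrier change? Does the bond at C7 respond differently from N6-C2? How evenly do the two new bonds change, and where does the step end?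

For the barrier, the level is ωB97M-V/def2-TZVP//B3LYP-D3(BJ)/def2-SVP in the gas phase, the energies are given in electronic energy and a barrier is counted from the separated molecules, unless something else is named. The cyanomethyl member has a 19.1 kcal/mol barrier in electronic energy above the separated molecules at ωB97M-V/def2-TZVP//B3LYP-D3(BJ)/def2-SVP in the gas phase for the cyanomethyl member. The 2-furyl member has a 20.1 kcal/mol barrier in electronic energy above the separated molecules at ωB97M-V/def2-TZVP//B3LYP-D3(BJ)/def2-SVP in the gas phase for the 2-furyl member. Put side by side, the barrier in electronic energy above the separated molecules at ωB97M-V/def2-TZVP//B3LYP-D3(BJ)/def2-SVP in the gas phase of the 2-furyl member lies 1.1 kcal/mol above that of the cyanomethyl member.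

Now look at each transition state, where the reacting atoms form a ring of five atoms and the ester carbonyl group is s-trans to the reacting C4-N8 double bond in both members. To read the bonds, note that the bond orders are of Wiberg's kind, in the IAO basis, at B3LYP-D3(BJ)/def2-SVP. The group stands on C7. The bond to ask about next is C4-C7, and then N6-C2. How far has each come in each member? The two members are about the same in the mean share of their change in bond order that the two forming bonds have made, the share of its change in bond order that C4-C7 has made and the share of its change in bond order that N6-C2 has made, all at the transition state. Inside the cyanomethyl member, N6-C2 and C4-C7 are about equally far along at the transition state of the cyanomethyl member.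

How evenly do the two bonds change in each member? The synchronicity at the transition state of the 2-furyl member, 0.84, is smaller than that at the transition state of the cyanomethyl member, 0.93. And where on the path do the two saddle points stand? The transition state is early in both members.

The step ends in the five-membered ring, `C=C[C@@]1(C(=O)OC)N=NC=C1CC#N` for the cyanomethyl member and `C=C[C@@]1(C(=O)OC)N=NC=C1c1ccco1` for the 2-furyl member. For these two ends, the reaction energy in electronic energy between the separate, relaxed molecules of the two sides at ωB97M-V/def2-TZVP//B3LYP-D3(BJ)/def2-SVP in the gas phase for the cyanomethyl member, -44.7 kcal/mol, and that for the 2-furyl member, -45.5 kcal/mol, are about the same. Now set the gap in barriers above beside one last comparison: the barrier in electronic energy above the separated molecules at B3LYP-D3(BJ)/def2-SVP in the gas phase for the cyanomethyl member, 13.8 kcal/mol, and that for the 2-furyl member, 14.6 kcal/mol, are about the same.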